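`[N-:5]=[N+:7]=[O:4].COC(=O)CN1C(=O)[CH:1]=[CH:9]C1=O`

Look at the two alkene carbons, C1 and C9, in `COC(=O)CN1C(=O)[CH:1]=[CH:9]C1=O`: each bears one hydrogen and one ring carbonyl carbon. Those two carbonyl groups flank the double bond and are tied together through a ring nitrogen, which closes a ring of five atoms. That nitrogen carries a methylene group, and the methylene is bonded to the carbonyl carbon of a methyl ester. What is the partner? It is nitrous oxide, `[N-:5]=[N+:7]=[O:4]`, a chain of three atoms, N5, N7 and O4, with the negative formal charge on the end nitrogen N5 and the positive formal charge on the central N7. The product side is `COC(=O)CN1C(=O)[C@@H:1]2[O:4][N:7]=[N:5][C@@H:9]2C1=O`. The step drawn here, read from left to right, is a 1,3-dipolar cycloaddition of nitrous oxide to an alkene.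

What is new on the product side? You find two new bonds: O4-C1 forms at one alkene carbon, and N5-C9 forms at the other. Which bonds are gone? No connection between atoms breaks outright. C1-C9 drops to a single bond, and O4-N7 drops to a single bond. Now walk the new ring: C1, O4, N7, N5, C9 and back to C1, five atoms, fused to the original ring along C1-C9. What has become of the formal charges? The product carries none. And the reacting carbons? In the alkene, C1 and C9 have identical surroundings as drawn. In the product they differ, with oxygen on C1 and nitrogen on C9, and both are drawn as stereocentres.

Both levels are run on one set of geometries, from B3LYP-D3(BJ)/def2-SVP; the comparison is of electronic energies in the gas phase; a reaction energy is the difference between the separate, relaxed molecules of the two sides. This step's reaction energy is -5.7 kcal/mol at M06-2X/def2-TZVP and -8.1 kcal/mol at ωB97M-V/def2-TZVP; that is a shift of -2.4 kcal/mol. In this class, with 152 steps counted, the shift has a median of -2.5 kcal/mol, eight of ten from -3.0 kcal/mol to -1.8 kcal/mol; among those counted, this step lies inside that span. As to a further step of the class, take 2.5 kcal/mol off the value at M06-2X/def2-TZVP, and the result estimates that step's reaction energy at ωB97M-V/def2-TZVP, allowing 0.7 kcal/mol, as far as that span reaches from the median; the margin is on the shift between the two levels alone, not on how accurate either level is. This step by the rule: -5.7 kcal/mol less 2.5 kcal/mol comes to -8.2 kcal/mol; the calculation at ωB97M-V/def2-TZVP has -8.1 kcal/mol, 0.1 kcal/mol away, inside the margin.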